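`CC[C:9]#[N+:6][O-:5].CO/[CH:7]=[CH:4]/C#N`

The bonds to make are C9-C4 and O5-C7, and the reaction that calls for them is `CC[C:9]#[N+:6][O-:5].CO/[CH:7]=[CH:4]/C#N>>CC[C:9]1=[N:6][O:5][C@H:7](OC)[C@H:4]1C#N`. On the left stands a nitrile oxide, `CC[C:9]#[N+:6][O-:5]`, a chain of three atoms, C9, N6 and O5, with an ethyl group on C9. As drawn, N6 carries a formal plus charge and O5 a formal minus charge. Its partner is `CO/[CH:7]=[CH:4]/C#N`, an alkene whose double bond joins C7 and C4. C7 bears a methoxy group, C4 bears a cyano group, and each keeps one hydrogen. To reach the product, `CC[C:9]1=[N:6][O:5][C@H:7](OC)[C@H:4]1C#N`, O5 has to bond to C7, the carbon with the methoxy group, and C9 has to bond to C4, the carbon with the cyano group. No bond breaks outright as drawn, and every heavy atom of both partners ends up in the product. C9-N6 starts as a triple bond and drops to a double bond, and C4-C7 drops to a single bond. N6-O5 is drawn single on both sides, so the drawing alone is silent on it. The product ring has five members, C9, N6, O5, C7 and C4, with the ethyl group on C9 outside it. C7 now carries two oxygens, O5 in the ring and the methoxy oxygen, and C7 and C4 are both stereocentres as drawn. C9-C4 and O5-C7 both form in the same step, and at the saddle point the reacting atoms form a ring of five atoms. For planning, what I want next is the height of this step's barrier.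

Energies are electronic, at B3LYP-D3(BJ)/def2-SVP; the barrier is counted from the complex of the two partners; each number in a solvent rests on single points at the gas-phase geometries and is set against the gas phase; 0.5 kcal/mol or less counts as about the same. For this cycloaddition the calculation gives a barrier of 17.7 kcal/mol in the gas phase. For acetonitrile, the conductor-like model lowers the barrier by 1.8 kcal/mol; SMD lowers it by 1.7 kcal/mol. For toluene, the conductor-like model lowers the barrier by 0.9 kcal/mol; SMD leaves it unchanged to the tenth of a kcal/mol: the second counts as about the same as in the gas phase. Of the two solvents in the conductor-like model, acetonitrile gives the lower barrier, by 0.9 kcal/mol. By charge is meant the IAO charge. The labelled atoms are C9, N6 and O5 of the nitrile oxide and C7 and C4 of the alkene, and at them C9-C4 and O5-C7 form, C9-N6 drops to a double bond and C4-C7 drops to a single bond. The labelled atoms bear about as much charge, whatever its sign, at the transition state as at the reactant end of the path. Take 100 steps computed alike whose labelled atoms bear about as much charge, signs aside, at the transition state: acetonitrile in the conductor-like model lowers the barrier in 54 of them, leaves it about the same in 33 and raises it in 13; this step is among the 54 with the lower barrier; in SMD acetonitrile lowers this step's barrier.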